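In `C/[CH:1]=[C:3](/C)[O:7][B:5](C)C.[CH2:6]=[O:4]>>C[C@H:1]([C:3](C)=[O:7])[CH2:6][O:4][B:5](C)C`, a methyl group sits on each carbon of the double bond C1-C3, the oxygen O7 on C3 carries boron B5 with its two methyl groups, and the carbon C6 of the carbonyl partner bears two hydrogens.

The step drawn here, read from left to right, is an aldol addition of a boron enolate to an aldehyde over a ring of six in which boron passes from the enolate's oxygen to the aldehyde's.

The reactant side holds two molecules, the enolate `C/[CH:1]=[C:3](/C)[O:7][B:5](C)C` and the aldehyde `[CH2:6]=[O:4]`. Its double bond C1-C3 is drawn with the two methyl groups on opposite sides, which places the methyl group of C1 on the side of O7. The product side holds one molecule, `C[B:5](C)[O:4][CH2:6][C@H:1](C)[C:3](C)=[O:7]`: a ketone at C3, whose chain runs from C1 through the former aldehyde carbon C6 to O4. Two bonds are new there: C1-C6 forms between the enolate carbon and the aldehyde carbon, and B5-O4 forms between boron and the aldehyde oxygen. One bond is gone: O7-B5 breaks. Three further bonds change as drawn: C3-O7 rises to a double bond, C1-C3 drops to a single bond, and O4-C6 drops to a single bond. C1 is a stereocentre in the product, drawn as one configuration.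

Throughout this class two molecules become one; the level is B3LYP-D3(BJ)/def2-SVP in the gas phase, for geometries and harmonic frequencies too; both reaction energies are differences between the separate, relaxed molecules of the two sides, product side less reactant side. This step's reaction energy: -34.3 kcal/mol in electronic energy, -29.7 kcal/mol with zero-point energy; the correction is +4.6 kcal/mol. The correction is a change in zero-point energy, the energy that every vibration keeps even at absolute zero: one molecule made from two has more vibrations than the two had together. Across all classes, over 22,029 computed steps in which two molecules become one (none larger than 28 non-hydrogen atoms), the median of the corrections is +4.5 kcal/mol and four in five fall between +3.4 kcal/mol and +5.6 kcal/mol; for a similar step of a class not counted here: add 4.5 kcal/mol to its electronic reaction energy; margin 1.1 kcal/mol. That count is mostly of cycloadditions, though, and a whole class of any kind can lie outside its margin. Among 54 counted steps of this class the median correction is +4.2 kcal/mol; +3.5 kcal/mol to +4.8 kcal/mol holds four in five; this step lies inside that range. With the class known, add 4.2 kcal/mol to a further step's electronic reaction energy to get the one with zero-point energy, with a margin of 0.7 kcal/mol, that range's farthest reach from its median; the two margins come from how far the corrections scatter; the error of the level itself is in neither. This step by the coarser rule: -29.8 kcal/mol, against -29.7 kcal/mol from the calculation, a gap of 0.1 kcal/mol, inside that rule's margin of 1.1 kcal/mol. Worked with the class's median, -34.3 kcal/mol plus 4.2 kcal/mol comes to -30.1 kcal/mol, 0.4 kcal/mol from the computed -29.7 kcal/mol, inside the class's margin of 0.7 kcal/mol; on this step the rule by the count of molecules is the closer of the two.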